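What has to be made and what has to be broken can be read from the reaction as drawn: `C/[N:3]=[N+:5](\C)[N-:4]C1CC1.C1C[CH:2]=[CH:7]O1>>C[N:3]1[N:5](C)[N:4](C2CC2)[C@@H:7]2OCC[C@H:2]12`. As drawn, from left to right, this step is a 1,3-dipolar cycloaddition of an azimine to an alkene.

Two new bonds are needed, N3-C2 and N4-C7, and no connection between two atoms is cut. N3-N5 drops to a single bond. C2-C7 drops to a single bond as well.

The azimine `C/[N:3]=[N+:5](\C)[N-:4]C1CC1` is an open chain of three nitrogen atoms. N3, one end of the chain, is drawn neutral, is doubly bonded to N5 and carries a methyl group. N5, the middle atom, carries the second methyl group and a formal positive charge. N4, the other end, carries a formal negative charge and a cyclopropyl group. The alkene `[CH:2]1=[CH:7]OCC1` is a ring of five atoms, one of them oxygen, with its double bond between C2 and C7. C7 is bonded to the ring oxygen, and C2 to a ring methylene group.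

The product `C[N:3]1[C@H:2]2CCO[C@H:7]2[N:4](C2CC2)[N:5]1C` is a single bicyclic molecule. The new bonds join the cyclopropyl-bearing N4 to the oxygen-bearing C7, and the methyl-bearing N3 to C2. N3, N5, N4, C7 and C2 make up a new ring of five atoms, which shares the C2-C7 bond with the oxygen-containing ring. All three nitrogen atoms of the product are drawn without formal charge.

Both reaction energies are differences between the separate, relaxed molecules of the two sides, product side less reactant side; energies, geometries and harmonic frequencies alike come from B3LYP-D3(BJ)/def2-SVP, gas phase; in this class two molecules become one; free energies are for ideal gases at 298.15 K, each species at 1 atm. This step's reaction energy is -50.4 kcal/mol in electronic energy and -31.1 kcal/mol in free energy: a correction of +19.3 kcal/mol. Two molecules end as one, so free motion has turned into vibration: the entropy term alone comes to +15.9 kcal/mol; the rest of the correction, +3.4 kcal/mol, is zero-point energy and thermal enthalpy. Class aside, over 22,021 computed steps in which two molecules become one, none larger than 28 non-hydrogen atoms, the corrections centre on a median of +18.1 kcal/mol, with four in five between +16.1 kcal/mol and +19.7 kcal/mol; where no class is known, add 18.1 kcal/mol to the electronic reaction energy and keep a margin of 2.0 kcal/mol. That margin comes from the classes counted, most of them cycloadditions, and does not hold for every class: many steps that join two molecules add only about 15 kcal/mol. For the 232 steps counted in this class alone the correction has a median of +19.0 kcal/mol and spans +17.4 kcal/mol to +19.8 kcal/mol in four cases of five; the step told here stands inside that range. To estimate the reaction energy in free energy of a further step of this class, add 19.0 kcal/mol to its electronic reaction energy and allow 1.6 kcal/mol (how far that range reaches from its median); what the margin covers is the correction's spread, not the error of a reaction energy. For this step the count of molecules alone leads to -32.3 kcal/mol, the calculation to -31.1 kcal/mol: a gap of 1.2 kcal/mol, inside the count's margin of 2.0 kcal/mol. By the class's rule the estimate is -50.4 kcal/mol plus 19.0 kcal/mol, or -31.4 kcal/mol: a gap of 0.3 kcal/mol to the computed -31.1 kcal/mol, inside that rule's margin of 1.6 kcal/mol; the nearer estimate is the class's.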